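Start with what is on the ring. The reactant `C[C:7]1(C)[N:2]=[N:6][C:9](C)(C)[S:8]1` is a five-membered ring. C7 carries two methyl groups, and C9 carries two methyl groups as well. S8 is bonded to both C7 and C9. C7 is also bonded to N2, C9 is also bonded to N6, and N2 and N6 share a double bond. Each nitrogen therefore has a carbon with two methyl groups next to it, and the sulfur has two such carbons next to it. The whole change as drawn is `C[C:7]1(C)[N:2]=[N:6][C:9](C)(C)[S:8]1>>C[C:7](C)=[S+:8][C-:9](C)C.[N:2]#[N:6]`. As drawn, from left to right, this step is a loss of dinitrogen from a 2,5-dihydro-1,3,4-thiadiazole to a reactive thiocarbonyl ylide, which goes on to a thiirane in the Barton-Kellogg olefination.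

Read the two sides against each other. C7-N2 and N6-C9 break, two bonds in all. No atom picks up a new partner. N2 and N6 leave the ring as dinitrogen, `N#N`, drawn with a triple bond. What remains is `C[C:7](C)=[S+:8][C-:9](C)C`, an open chain of C7, S8 and C9. C7-S8 rises to a double bond in the drawing, with a positive charge drawn on S8 and a negative charge drawn on C9. The four methyl groups stay on C7 and C9. Two things stay open: how the two breaking bonds share the work, and where on the path the highest point comes.

For the bonds, charges are IAO charges and bond orders are Wiberg bond orders in the IAO basis. For the energies, energies are given in electronic energy at B3LYP-D3(BJ)/def2-SVP in the gas phase, unless something else is named, and a barrier is counted from the minimum at the reactant end of the path.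

Now walk along the path with an eye on C7-N2 and N6-C9: 23% into the stretch of the path in which the bonds change, the electronic energy at B3LYP-D3(BJ)/def2-SVP in the gas phase stands at 24.8 kcal/mol above the minimum at the reactant end of the path; C7-N2 is 1.83 Å long (bond order 0.69), N6-C9 is 1.82 Å long (0.69). Do C7-N2 and N6-C9 break one after the other, or as a pair? Along the path C7-N2 and N6-C9 change together. At what point of the stretch is each of them half gone? C7-N2 is half changed at 37% of the stretch of the path in which the bonds change, and N6-C9 is half changed at 37% of that stretch. Where does the transition state lie? The transition state lies at 44% of that stretch, and judged by how far the bond changes have come, the transition state is late. At that point, is one of the two bonds ahead of the other? At the transition state, C7-N2 and N6-C9 are about equally far along. How high is the transition state? The calculation finds a 31.0 kcal/mol barrier in electronic energy above the minimum at the reactant end of the path at B3LYP-D3(BJ)/def2-SVP in the gas phase. Beside it stands a 36.4 kcal/mol barrier in electronic energy above the minimum at the reactant end of the path at ωB97M-V/def2-TZVP//B3LYP-D3(BJ)/def2-SVP in the gas phase.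

Then come back to C7-N2 and N6-C9 once more: 99% into the stretch of the path in which the bonds change, the electronic energy at B3LYP-D3(BJ)/def2-SVP in the gas phase stands at 20.3 kcal/mol above the minimum at the reactant end of the path; C7-N2 is 2.71 Å long (bond order 0.06), N6-C9 is 2.69 Å long (0.06). At 99% of that stretch the path is not yet at its end: the energy there lies 4.4 kcal/mol above the minimum at the product end of the path. The step has a reaction energy in electronic energy between the minima at the two ends of the path at B3LYP-D3(BJ)/def2-SVP in the gas phase that comes to 15.9 kcal/mol.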